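Which bonds change in the step `C=[C:1]([OH:3])[O:7][C:6](=O)O>>O=[C:6](O)[OH:3].C=[C:1]=[O:7]`, and how high is its barrier? The ring in which the bonds change runs through four reacting atoms at the saddle point: C1, O3, C6 and O7, in that order. The steps classed with this one are steps that start from one molecule, taken from two public data sets and computed anew; they share one pattern of bonds with it: a carbon-oxygen bond forms, two carbon-oxygen bonds break and a carbon-oxygen single bond becomes a double bond. Membership goes by the changing bonds and by which of them share an atom, not by what else the molecule bears; the largest member has 10 non-hydrogen atoms. The reactant is a single open-chain molecule in which two carbons, C1 and C6, share the bridging oxygen O7. C1 is an alkene carbon: it carries a methylene end by a double bond, and beside that the hydroxyl oxygen O3 and O7. C6 is a carbonyl carbon: it carries the carbonyl oxygen, a hydroxyl group of its own and O7. On the oxygen O3, C1-O3 breaks and C6-O3 forms. On the oxygen O7, C6-O7 breaks, which parts the molecule in two, and C1-O7 rises to a double bond. One product is carbonic acid, in which C6 now bears O3 with its hydrogen as a new hydroxyl group. The other is ketene, in which C1 now bears O7 as a carbonyl oxygen and has lost its hydroxyl group. The two barriers told here count from the minimum at the reactant end of the path; in this class one molecule passes through the saddle point; all at B3LYP-D3(BJ)/def2-SVP in the gas phase, the geometries and harmonic frequencies too. Vibrations keep half a quantum each even at absolute zero: the zero-point energy; its change on the way to the saddle point goes into the barrier. This step's barrier: 52.4 kcal/mol in electronic energy, 50.2 kcal/mol with zero-point energy; the correction is -2.2 kcal/mol. Among 110 steps of this class the correction runs from -3.4 kcal/mol to -1.6 kcal/mol in four cases of five, with -2.7 kcal/mol as its median; the step told here lies inside that range. The rule to carry over: electronic barrier less 2.7 kcal/mol gives the barrier with zero-point energy, within 1.1 kcal/mol for at least four in five counted steps. Checked on this step itself: 49.7 kcal/mol from the rule, 50.2 kcal/mol from the calculation, a distance of 0.5 kcal/mol, inside the margin.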